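Notes to self on the rearrangement of `C=C[C@@H](OC(=C)OC)C1CC1` to `COC(=O)CC/C=C\C1CC1`, written so I can recheck my own intuition later. What the forecaster could see: the two drawn structures, the list of bonds that change, and the shape asked of the saddle point. What it could not see: any length, any bond order, any energy from the calculation.

The labelled reaction is `CO[C:4]([O:7][C@@H:1](C1CC1)[CH:5]=[CH2:8])=[CH2:9]>>CO[C:4](=[O:7])[CH2:9][CH2:8]/[CH:5]=[CH:1]\C1CC1`. Reading off the drawing: C9 is the methylene end of the enol ether, C4 carries the methoxy group and O7, and O7 is tied to C1. C1 bears the cyclopropyl ring and the vinyl group made of C5 and C8. C9-C8 forms and O7-C1 breaks. C4-O7 rises to a double bond and C1-C5 rises to a double bond. C9-C4 drops to a single bond and C5-C8 drops to a single bond. The reacting atoms form a ring of six atoms at the transition state, in a boat shape.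

Now the reasoning from the structures alone. The forecaster reasoned that the methoxy group on C4 would feed into the growing carbonyl and make the carbon-oxygen cleavage easier. It thought that this should place the barrier below that of a plain allyl vinyl ether. The forecaster argued that the boat would cost extra through eclipsing and a flagpole-type contact, and it expected poorer alignment of the two reacting bonds as well. The barrier was therefore expected to lie above that of a chair. On geometry, the forecaster expected the cyclopropyl group to support positive charge at C1 as the oxygen leaves. It reasoned that this should give an already stretched breaking bond. The forming carbon-carbon contact was expected to be long, and the boat was expected to lengthen it further. The forecaster judged that both bonds would stand roughly midway between their reactant and product values, so it guessed a central transition state.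

On to the computed structure, geometry before energy. For reference, the path starts with O7-C1 measuring 1.45 Å at the reactant end of the path. The optimised saddle point has O7-C1 measuring 1.91 Å at the transition state. The forecast of 2.05 Å for O7-C1 is 0.14 Å longer than the calculated value and counts as a hit. The other reacting pair of atoms comes next: the same structure shows C9-C8 measuring 2.65 Å, against C9-C8 measuring 1.54 Å at the product end of the path. For this distance, the blind forecast of 2.32 Å for C9-C8 at the transition state is 0.33 Å shorter than the calculated value.

The saddle point carries a single imaginary frequency of 346i cm-1. Within that mode, O7-C1 makes up 60% of the stretching of the two forming and breaking bonds in the imaginary mode, and C9-C8 makes up 40% of the stretching of the two forming and breaking bonds in the imaginary mode.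

How far has each bond come? A convention to fix before any such figure: bond orders are Wiberg bond orders in the IAO basis and charges are IAO charges, at B3LYP-D3(BJ)/def2-SVP. The two reacting bonds show a bond order of 0.43 for O7-C1 at the transition state and a bond order of 0.20 for C9-C8. In terms of progress, O7-C1 has covered 52% of the way to its product bond order, while C9-C8 has covered 20% of the way to its product bond order. The calculation also says that on average the two forming and breaking bonds stand at 36% of their change in bond order. On where the saddle point lies along the path, the blind forecast that the transition state would be central does not hold: the transition state is early.

Energies come at the end of these notes. Convention: what follows is electronic energy with zero-point energy at ωB97M-V/def2-TZVP on geometries from B3LYP-D3(BJ)/def2-SVP in the gas phase wherever nothing else is named, with each barrier counted from the reactant at its lowest located minimum. The overall change is a reaction energy of -35.3 kcal/mol in electronic energy with zero-point energy between the separate, relaxed molecules of the two sides at ωB97M-V/def2-TZVP//B3LYP-D3(BJ)/def2-SVP in the gas phase. A continuum check on the climb is worth keeping too: going from the gas phase to the SMD (solvation model based on density) continuum model of acetonitrile at B3LYP-D3(BJ)/def2-SVP, in electronic energy, lowers the barrier, counted from the reactant at its lowest located minimum, by 1.8 kcal/mol. The geometry level itself yields a barrier in electronic energy with zero-point energy above the reactant at its lowest located minimum at B3LYP-D3(BJ)/def2-SVP in the gas phase that comes to 19.9 kcal/mol. The reference number for the climb is a barrier in electronic energy with zero-point energy above the reactant at its lowest located minimum at ωB97M-V/def2-TZVP//B3LYP-D3(BJ)/def2-SVP in the gas phase that comes to 25.6 kcal/mol. The blind forecast of 28.5 kcal/mol for the barrier in electronic energy with zero-point energy above the reactant at its lowest located minimum at ωB97M-V/def2-TZVP//B3LYP-D3(BJ)/def2-SVP in the gas phase lies 2.9 kcal/mol over the calculated value.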